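`[CH:4]#[N+:8][CH2-:3].CC(C)(C)C[C:6]#[CH:5]>>CC(C)(C)C[C:6]1=[CH:5][CH2:3][N:8]=[CH:4]1`

`[CH:4]#[N+:8][CH2-:3].c1ccc(CC[C:6]#[CH:5])cc1>>c1ccc(CC[C:6]2=[CH:5][CH2:3][N:8]=[CH:4]2)cc1`

Read from left to right, both reactions drawn here are of one class: each is a 1,3-dipolar cycloaddition of a nitrile ylide to an alkyne.

The single change between the two structures lies in the alkyne: the tert-butyl member carries a tert-butyl group where the benzyl member carries a benzyl group. In the tert-butyl member, the chain on C6 is a methylene bearing a carbon with three methyl groups; in the benzyl member, it is a methylene bearing a second methylene with a phenyl ring. The other molecule is the same nitrile ylide in both members: N8 has a triple bond to the carbon C4 and a single bond to the methylene carbon C3, with a formal positive charge on N8 and a formal negative charge on C3. Each alkyne is terminal, with a hydrogen on C5 and the chain on C6. In both members, two bonds form, C4-C6 and C3-C5, and no bond breaks. C6-C5 is a triple bond in the alkyne and a double bond in the product. The changed group stands on no atom that gains a bond: the methylene stands next to C6, and the changed group stands on that methylene. Each product holds a five-membered ring with one nitrogen. The ring runs through C6, C5, C3, N8 and C4, with a second double bond between N8 and C4, and the chain remains on C6.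

The two barriers have one kind of zero: the separated molecules; electronic energy and the gas phase hold for every barrier here; each structure is the one optimised at B3LYP-D3(BJ)/def2-SVP, whatever the level of its energy; a gap is called only where it is larger than 1.0 kcal/mol. For the tert-butyl member the barrier at B3LYP-D3(BJ)/def2-SVP is 7.7 kcal/mol, for the benzyl member it is 5.4 kcal/mol: the benzyl member has the lower one, by 2.3 kcal/mol. At B3LYP-D3(BJ)/def2-TZVP the barrier is 9.0 kcal/mol for the tert-butyl member and 7.3 kcal/mol for the benzyl member; the gap is 1.7 kcal/mol, and the lower barrier is the benzyl member's. The barriers move by +1.3 kcal/mol for the tert-butyl member and by +1.9 kcal/mol for the benzyl member between B3LYP-D3(BJ)/def2-SVP and B3LYP-D3(BJ)/def2-TZVP; the benzyl member's barrier less the tert-butyl member's makes a gap of -2.3 kcal/mol before the change and of -1.7 kcal/mol after, a move of 0.6 kcal/mol. Over 136 counted pairs, made of 153 reactions of this class, barriers move by 1.6 kcal/mol in the median, gaps by 0.3 kcal/mol, each taken without its sign; in eight of ten pairs the gap moves by 0.6 kcal/mol at most; the order that is called at B3LYP-D3(BJ)/def2-SVP, in 99 pairs, stands at B3LYP-D3(BJ)/def2-TZVP in 87, is turned round in none and is too close to call in 12; this pair is among those counted. As for a further pair of this class, the estimate of the gap at B3LYP-D3(BJ)/def2-TZVP is the gap at B3LYP-D3(BJ)/def2-SVP, to within 0.6 kcal/mol in eight cases of ten; a barrier by itself moves by 1.6 kcal/mol in the median, at least twice as far as a gap (0.3 kcal/mol); how true either level is lies outside these numbers. Worked on this pair: a move of 0.6 kcal/mol, within the 0.6 kcal/mol that eight of ten keep; and the order stands: the lower barrier is the benzyl member's at B3LYP-D3(BJ)/def2-SVP and at B3LYP-D3(BJ)/def2-TZVP.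

How often such an estimate holds was counted on some computed cases of the class; for further cases it may hold less often.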